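In `COC(=O)[c:10]1[n:1][n:6][cH:4][n:8][n:9]1`, a six-membered ring of four nitrogen atoms and two carbon atoms, a methyl ester group sits on C10 and a hydrogen on C4, and these two carbons stand opposite each other in the ring. The other reactant, `[CH:3]#[CH:2]`, is ethyne, with one hydrogen on each of C3 and C2. The step as drawn is `COC(=O)[c:10]1[n:1][n:6][cH:4][n:8][n:9]1.[CH:3]#[CH:2]>>COC(=O)[C@@:10]12[N:1]=[N:6][C@@H:4]([N:8]=[N:9]1)[CH:2]=[CH:3]2`. The step drawn here, read from left to right, is a Diels-Alder reaction of an azine with an alkyne.

The product side holds one molecule, `COC(=O)[C@@:10]12[N:1]=[N:6][C@@H:4]([N:8]=[N:9]1)[CH:2]=[CH:3]2`, which contains every atom of the two reactants. Two bonds are new: C10-C3 forms and C4-C2 forms. Each of them joins a ring carbon of the azine to a carbon of the alkyne, the ester-bearing C10 to C3 and the hydrogen-bearing C4 to C2. No bond between the labelled atoms is gone, but several have a different drawn order on the product side. C3-C2, a triple bond in the alkyne, is a double bond in the product. C10-N1, C10-N9, N6-C4 and N8-C4 each drop to a single bond. N1-N6 and N9-N8 each rise to a double bond. The product is bicyclic, with C10 and C4 as its bridgeheads, each carrying four single bonds, and with three bridges of two atoms each between them: N1-N6, N9-N8 and C3-C2.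

The class is one in which two molecules become one; a reaction energy here is the product side's energy less the reactant side's, taken between the separate, relaxed molecules of the two sides; geometries, harmonic frequencies and energies are all computed at B3LYP-D3(BJ)/def2-SVP in the gas phase; the free energies refer to 298.15 K and to ideal gases at 1 atm each; by the entropy term is meant minus the temperature times the step's change of entropy: plus where entropy falls, minus where it rises. This step's reaction energy is -46.4 kcal/mol in electronic energy and -30.5 kcal/mol in free energy: a correction of +15.9 kcal/mol. By itself the entropy term is +13.7 kcal/mol: of two molecules' translation and rotation only one molecule's is left in the product; zero-point energy and thermal enthalpy make up the other +2.2 kcal/mol of the correction. Leaving the class aside and counting all 30,148 computed steps in which two molecules become one, none larger than 28 non-hydrogen atoms, the median of the corrections is +18.1 kcal/mol and four in five fall between +16.0 kcal/mol and +19.8 kcal/mol; for a step whose class is not counted, that gives the rule by the count of molecules: electronic reaction energy plus 18.1 kcal/mol, margin 2.1 kcal/mol. That margin comes from the classes counted, most of them cycloadditions, and does not hold for every class: many steps that join two molecules add only about 15 kcal/mol. For the 182 steps counted in this class alone the correction has a median of +17.7 kcal/mol and spans +15.7 kcal/mol to +19.3 kcal/mol in four cases of five; the step told here stands inside that range. The class's rule gives a further step's reaction energy in free energy as its electronic reaction energy plus 17.7 kcal/mol, and its margin is 2.0 kcal/mol, which is that range's greatest distance from the median and holds at least four in five of the counted corrections; the two margins come from how far the corrections scatter; the error of the level itself is in neither. For this step the count of molecules alone leads to -28.3 kcal/mol, the calculation to -30.5 kcal/mol: a gap of 2.2 kcal/mol, outside the count's margin of 2.1 kcal/mol. With the class's median instead, -46.4 kcal/mol plus 17.7 kcal/mol makes -28.7 kcal/mol, 1.8 kcal/mol away from the computed -30.5 kcal/mol, inside the class's margin of 2.0 kcal/mol; the nearer estimate is the class's.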